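`COC(=O)C[C:3]1=[C:1](C)[N:9](C)[C:4](=[O:7])[C:5]1=O`

The reactant is a five-membered ring of N9, C1, C3, C5 and C4, with a double bond between C3 and C1. N9 carries a methyl group, and C1 carries another. C3 carries a methylene group linked to a methyl ester group. C4 is a carbonyl carbon bearing O7 and bonded to N9, and C5 is a ketone carbonyl carbon between C3 and C4. The reaction as drawn is `COC(=O)C[C:3]1=[C:1](C)[N:9](C)[C:4](=[O:7])[C:5]1=O>>COC(=O)C[C:3](/[C:1](C)=[N:9]/C)=[C:5]=O.[C-:4]#[O+:7]`. As drawn, from left to right, this step is a loss of carbon monoxide from a pyrrole-2,3-dione to an imidoylketene. Two bonds break, N9-C4 and C4-C5, and both end at C4. C4 leaves the ring with O7 as carbon monoxide, `[C-:4]#[O+:7]`, drawn with a triple bond, a negative charge on C4 and a positive charge on O7. The remaining atoms form the open chain `C/[N:9]=[C:1](\C)[C:3](=[C:5]=O)CC(=O)OC`. In it, C3-C1 drops to a single bond and N9-C1 rises to a double bond, giving an imine unit with its methyl group on N9. C5-C3 also rises to a double bond, and C5 with its oxygen forms the ketene unit on C3.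

Every barrier here is an electronic energy at B3LYP-D3(BJ)/def2-SVP; the geometries are those optimised in the gas phase, and a solvent model enters by single-point energies on them; barriers are heights above the reactant at its lowest located minimum. From the gas phase to a conductor-like polarizable continuum model of toluene this step's barrier goes from 51.2 kcal/mol to 54.0 kcal/mol, and the shift is +2.8 kcal/mol. Looking at all 245 counted steps of this class, the barrier shifts by a median of +2.8 kcal/mol, in eight of ten steps by +2.1 kcal/mol to +3.2 kcal/mol; this step is one of the counted; it lies within that span. Turning to a further step of this class, the barrier in the conductor-like model of toluene is estimated as the one in the gas phase plus 2.8 kcal/mol; the margin that goes with the estimate is 0.7 kcal/mol, the span's greatest distance from the median; that margin is on the change of medium alone. For the step at hand, 51.2 kcal/mol plus 2.8 kcal/mol gives 54.0 kcal/mol, the very value computed in the conductor-like model of toluene, to the tenth; had nothing been added, 2.8 kcal/mol would lie between the two.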